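As drawn, the reactant `C=[C:9](C)[C:3](C)(O)[N:8]=[C:4]=O` gathers four groups on one carbon. C3 bears a methyl group, a hydroxyl group, the isopropenyl unit through C9, and the nitrogen N8 of an isocyanate group. C9 is the inner alkene carbon, which itself carries a methyl group and a terminal methylene. C4 is the isocyanate carbon, double-bonded to N8 on one side and to oxygen on the other. In the product `C=[C:9](C)[C:4](=O)/[N:8]=[C:3](/C)O` the isopropenyl unit sits on C4, which is now a carbonyl carbon.

Setting the two drawings side by side gives the list of changes. C3-C9 breaks. C9-C4 forms. C3-N8 rises to a double bond, and N8-C4 drops to a single bond. The four reacting atoms C3, N8, C4 and C9 make up a four-membered ring at the saddle point, so the step is a shift of the alkenyl group between the two carbons attached to N8.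

What would one expect from the structures alone? The forecaster reasoned that the hydroxyl group on C3 would support the electron deficiency arising there as C3-C9 weakens. It reasoned that C4 would attract the migrating carbon, and that the methyl groups should add some stabilisation. The forecaster judged a shift through a four-centre ring to be costly all the same, and it expected a barrier to suit. The forecaster thought the product would be the more stable side, and it inferred that the transition state should lie toward the reactant. It therefore expected the forming contact to be the longer of the two changing distances. Cleavage was expected to be further along than bond formation.

The geometry of the saddle point comes next: C3-C9 at the transition state, 2.04 Å, is longer than C9-C4, 1.82 Å. On the forming bond, the blind forecast of 2.15 Å for C9-C4 at the transition state came out 0.33 Å too long. On the breaking bond, the forecast of 2.05 Å for C3-C9 came out 0.01 Å too long, which counts as a hit.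

Distances alone do not say what share of its change each bond has made, and a definition is needed for that: by bond order is meant the Wiberg bond order in the IAO basis, by charge the IAO charge, at B3LYP-D3(BJ)/def2-SVP on the data set's geometries. On these terms C9-C4 has made 54% of its change in bond order at the transition state, and C3-C9 has made 60% of its change in bond order. On the two changing bonds: the blind forecast that C3-C9 would be further along than C9-C4 at the transition state has the numbers leaning in its favour: they put C3-C9 ahead, though not by enough on every measure for a firm call. As to where the saddle point stands between the two sides, the transition state is central. The two bonds to nitrogen can be asked about as well, and the calculation gives a bond order of 1.09 for C3-N8 at the transition state and a bond order of 1.49 for N8-C4. The charges speak to the question of polarisation within the ring: the calculation puts 0.46 e on C3, 0.46 e on C4 and -0.11 e on C9.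

The energies remain, and a convention has to be fixed for them: what follows is electronic energy at B3LYP-D3/TZVP in the gas phase wherever nothing else is named, with each barrier counted from the reactant as the data set optimised it on its own. Bond orders and charges are ours, at B3LYP-D3(BJ)/def2-SVP on the geometries of the RGD1 data set; the energies are that set's own, at B3LYP-D3/TZVP; the set assigned the saddle point to this reaction with a trained classifier, and it reports no path followed from it at a DFT level. The tie between this saddle point and the two drawn sides is a matter of what that statement covers. For the height of the step the calculation gives a barrier in electronic energy at B3LYP-D3/TZVP in the gas phase (above the reactant as the data set optimised it on its own) that comes to 68.6 kcal/mol. On the barrier, the blind forecast of 36.0 kcal/mol for the barrier in electronic energy at B3LYP-D3/TZVP in the gas phase (above the reactant as the data set optimised it on its own) came out 32.6 kcal/mol too low. For the balance between the two sides the calculation gives a -9.2 kcal/mol reaction energy in electronic energy at B3LYP-D3/TZVP in the gas phase (between the molecules of the two sides, each as the data set optimised it on its own). For the back reaction it gives a reverse barrier in electronic energy at B3LYP-D3/TZVP in the gas phase (above the product as the data set optimised it on its own) that comes to 77.8 kcal/mol.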